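Start with the two partners as drawn: the diene `C/[CH:9]=[CH:6]/[CH:1]=[CH:2]/CO` and the aldehyde `FC[CH:5]=[O:7]`. The diene has a methyl group on C9 at one end and a hydroxymethyl group on C2 at the other, and C6 and C1 between them carry only hydrogen. The aldehyde has a fluoromethyl group on its carbonyl carbon C5, and O7 is the carbonyl oxygen.

Either end of the diene can meet either end of the carbonyl, so there is a fork. Path 3, drawn in full, is `C/[CH:9]=[CH:6]/[CH:1]=[CH:2]/CO.FC[CH:5]=[O:7]>>C[C@@H:9]1[CH:6]=[CH:1][C@H:2](CO)[C@H:5](CF)[O:7]1`: C2-C5 forms and C9-O7 forms. Path 4 makes the same two bonds. Paths 1 and 2 turn the aldehyde round, as in `C/[CH:9]=[CH:6]/[CH:1]=[CH:2]/CO.FC[CH:5]=[O:7]>>C[C@H:9]1[CH:6]=[CH:1][C@@H:2](CO)[O:7][C@H:5]1CF`: here C9-C5 forms and C2-O7 forms. Within each pair the name of the approach differs: paths 3 and 1 are endo, paths 4 and 2 are exo. On every path the reacting atoms form a ring of six atoms at the transition state. In the drawn product C1-C6 rises to a double bond, while C2-C1, C6-C9 and C5-O7 drop to single bonds.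

From the structures alone, the forecaster reasoned that C5 would be the electrophilic end of the carbonyl and O7 the nucleophilic end. The forecaster judged that the methyl on C9 would be the better donor, and that the oxygen of the hydroxymethyl group would deplete C2. It reasoned that a donor at one end of a diene would push the largest frontier coefficient to the far end, and that C2 should therefore meet C5. The forecaster expected that paths 3 and 4 would lie below paths 1 and 2. The forecaster thought that the hydroxymethyl on C2 could reach the fluorine or the ring oxygen in paths 3 and 4, and that this would work best in path 3. It reasoned that the endo approach of path 1 would force the methyl and the fluoromethyl into an eclipsed contact, and that the exo approach of path 2 would stagger them. The forecaster expected that path 2 would lie below path 1.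

What follows is electronic energy at ωB97M-V/def2-TZVP on geometries from B3LYP-D3(BJ)/def2-SVP in the gas phase, with each barrier counted from the separated molecules, wherever nothing else is named. On the sequence of the four paths, the blind forecast that the barriers would rise in the order path 3, path 4, path 2 and path 1 does not hold: in rising order of the barrier in electronic energy above the separated molecules at ωB97M-V/def2-TZVP//B3LYP-D3(BJ)/def2-SVP in the gas phase: path 3, 16.9 kcal/mol; path 1, 18.1 kcal/mol; path 4, 20.8 kcal/mol, and path 2, 21.0 kcal/mol, about the same.

Next come the saddle points themselves. The bond orders are of Wiberg's kind, in the IAO basis, at B3LYP-D3(BJ)/def2-SVP. Take the endo approach of path 3, where the optimised structure shows 2.03 Å for C2-C5 and 2.05 Å for C9-O7 at the transition state of path 3, along with a synchronicity of 0.83 at the transition state of path 3. The two forming bonds have made 41% of their change in bond order on average at the transition state of path 3. With the aldehyde turned round in the exo approach, the structure has 2.08 Å for C9-C5 and 2.06 Å for C2-O7 at the transition state of path 2, and a synchronicity of 0.84 at the transition state of path 2. The two forming bonds have made 41% of their change in bond order on average at the transition state of path 2. The endo approach with those two bonds has 2.03 Å for C9-C5 and 2.07 Å for C2-O7 at the transition state of path 1, and a synchronicity of 0.81 at the transition state of path 1. The two forming bonds have made 41% of their change in bond order on average at the transition state of path 1. Path 4 has 2.05 Å for C2-C5 and 2.07 Å for C9-O7 at the transition state of path 4, and a synchronicity of 0.82 at the transition state of path 4. The two forming bonds have made 41% of their change in bond order on average at the transition state of path 4. The transition state is central in all four paths.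

Now the verdict on the two endo approaches. Path 3 is favoured over path 1, of the paths computed. Between this pair, the barrier in electronic energy above the separated molecules at ωB97M-V/def2-TZVP//B3LYP-D3(BJ)/def2-SVP in the gas phase of path 3 lies 1.2 kcal/mol below that of path 1. For the pair that makes C2-C5 and C9-O7, the barrier in electronic energy above the separated molecules at ωB97M-V/def2-TZVP//B3LYP-D3(BJ)/def2-SVP in the gas phase of path 3 lies 3.9 kcal/mol below that of path 4. The barrier in electronic energy above the separated molecules at ωB97M-V/def2-TZVP//B3LYP-D3(BJ)/def2-SVP in the gas phase of path 2 lies 4.1 kcal/mol above that of path 3. Across the series the calculation has a range of 4.1 kcal/mol between the lowest and the highest value of the barrier in electronic energy above the separated molecules at ωB97M-V/def2-TZVP//B3LYP-D3(BJ)/def2-SVP in the gas phase in the series.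

Each path ends in its own six-membered ring. For the first ring the calculation comes to a reaction energy of -31.8 kcal/mol in electronic energy between the separate, relaxed molecules of the two sides at ωB97M-V/def2-TZVP//B3LYP-D3(BJ)/def2-SVP in the gas phase on path 3. Beside it stands a reaction energy of -29.8 kcal/mol in electronic energy between the separate, relaxed molecules of the two sides at ωB97M-V/def2-TZVP//B3LYP-D3(BJ)/def2-SVP in the gas phase on path 2. Then comes a reaction energy of -31.1 kcal/mol in electronic energy between the separate, relaxed molecules of the two sides at ωB97M-V/def2-TZVP//B3LYP-D3(BJ)/def2-SVP in the gas phase on path 1. The set closes with a reaction energy of -30.6 kcal/mol in electronic energy between the separate, relaxed molecules of the two sides at ωB97M-V/def2-TZVP//B3LYP-D3(BJ)/def2-SVP in the gas phase on path 4.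

Does the reaction energy go along with the barrier here?

Among the four paths, in every pair that differs in both, the lower barrier in electronic energy above the separated molecules at ωB97M-V/def2-TZVP//B3LYP-D3(BJ)/def2-SVP in the gas phase goes with the lower reaction energy between the separate, relaxed molecules of the two sides; in two further pairs the barrier differs though the reaction energy does not.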